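Given `C[CH2:5][CH:2]=O.N/[CH:4]=[CH:6]\N>>C[CH2:5][CH:6](N)[CH:4](N)[CH:2]=O`, which bonds change between the labelled atoms, how far is the barrier of this step corrected, and what margin does a further step of the same bond pattern need?

C2 is the carbonyl carbon of propanal, an aldehyde: it bears the oxygen and one hydrogen, and its carbon neighbour is C5, a methylene carbon that carries a methyl group. The partner is 1,2-diaminoethene, whose alkene carbons C4 and C6 each bear one amino group and one hydrogen. The steps classed with this one are steps that start from two molecules, taken from a public data set and computed anew; they share one pattern of bonds with it: two carbon-carbon bonds form, a carbon-carbon bond breaks and a carbon-carbon double bond becomes a single bond. The sorting looks at the changing bonds and at which of them share an atom, at nothing beyond in the molecules; the members hold up to 10 non-hydrogen atoms.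

In this step C5-C2, the single bond between the methylene carbon and the carbonyl carbon of propanal, breaks. Each end of it is bonded anew to an alkene carbon: C5-C6 forms at one amino-bearing carbon, and C2-C4 forms at the other. C6-C4, the double bond of the partner, drops to a single bond. At the saddle point C5, C2, C4 and C6 form a ring of four atoms, with the two old bonds and the two new bonds as its sides. The product is an open chain in which the two former alkene carbons stand between C5 and C2: C6 now bears an ethyl group, an amino group and a hydrogen, and C4 bears the aldehyde group, an amino group and a hydrogen.

Both barriers count from the separated molecules, at B3LYP-D3(BJ)/def2-SVP, with geometries and harmonic frequencies of that level, as ideal gases at 298.15 K and 1 atm each; in this class two molecules meet at the saddle point. To the electronic barrier are added the changes in zero-point energy and thermal enthalpy and the entropy term, which is minus the temperature times the change in entropy. This step's barrier is 41.7 kcal/mol in electronic energy and 57.5 kcal/mol in free energy: a correction of +15.8 kcal/mol. The entropy term alone comes to +15.3 kcal/mol: at the saddle point two molecules move as one unit, and free motion has turned into vibration. +13.8 kcal/mol is the median correction over 186 of the class's steps, and +12.2 kcal/mol to +15.2 kcal/mol holds four in five of them; the step told here lies over that range. The rule to carry over: electronic barrier plus 13.8 kcal/mol gives the barrier in free energy, within 1.6 kcal/mol for at least four in five counted steps. On this step the rule predicts 55.5 kcal/mol, the calculation finds 57.5 kcal/mol, 2.0 kcal/mol away, outside the margin.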